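Student: How high is the barrier when `[H]/[N:3]=[C:8](\C[CH2:6][CH:4](C)[CH3:9])OC` splits into `C=CC` and `COC1(N)CC1` in a single step, and what does the saddle point look like?

Tutor: Let us begin with somebody who saw only the drawn structures. The forecaster thought of a group transfer of the retro-ene kind with a twist. It reasoned that the carbon set free by the fragmentation would swing round and bond to the former imine carbon. The forecaster argued that a carbon would have to migrate while a hydrogen is in flight, and that a small ring bearing an amino and a methoxy group would have to be built. In the forecaster's view the amino and methoxy groups would do little to help the ring closure, and it thought that the methyl group on C4 would give the growing alkene only slight support. The forecaster therefore expected a very high barrier, above that of an ordinary fragmentation of this kind. The forecaster assumed that ring closure would trail the fragmentation somewhat, yet it guessed the same stretched length for the two carbon-carbon bonds. The forecaster pictured bonds partly made and partly lost with the hydrogen roughly midway, so it expected a central transition state.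

Now read the labelled reaction, `[H]/[N:3]=[C:8](\C[CH2:6][CH:4](C)[CH3:9])OC>>C[CH:4]=[CH2:9].CO[C:8]1([NH2:3])C[CH2:6]1`. H9 leaves the methyl carbon C9 and goes to the imine nitrogen N3. C4-C6 breaks, which releases C4 and C9 as part of propene. C6-C8 forms, and with the methylene between C6 and C8 this closes the three-membered ring of the second product. The reacting atoms make up a ring of six atoms at the saddle point.

Start with the geometry of the carbon skeleton. For the ring-closing contact the optimised saddle point has a C6-C8 distance of 2.16 Å at the transition state, against a C6-C8 distance of 1.52 Å at the product end of the path. The blind forecast of 2.20 Å for C6-C8 at the transition state came out 0.04 Å too long, which counts as a hit. The bond to the departing propene starts from a C4-C6 distance of 1.54 Å at the reactant end of the path, and the calculation finds a C4-C6 distance of 2.33 Å at the transition state. On this second carbon-carbon length, the forecast of 2.20 Å for C4-C6 came out 0.13 Å too short, which counts as a hit.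

The hydrogen comes next. It sits at a C9-H9 distance of 1.58 Å and an N3-H9 distance of 1.15 Å. The motion across the saddle point has a single imaginary frequency of 736i cm-1, and of the stretching of the four forming and breaking bonds in the imaginary mode, C9-H9 makes up 64%.

Then there is the question of how far each bond has come. A word on definitions: bond orders are Wiberg bond orders in the IAO basis and charges are IAO charges, at B3LYP-D3(BJ)/def2-SVP. For the two bonds of the hydrogen, C9-H9 has made 72% of its change in bond order at the transition state, and N3-H9 has made 68% of its change in bond order. By both distance and bond order, the hydrogen lies further towards N3 than the roughly midway position that the forecaster pictured. For the skeleton, C4-C6 has made 59% of its change in bond order, while C6-C8 has made 31% of its change in bond order. Over all of them, the four forming and breaking bonds have made 57% of their change in bond order on average. As to where the saddle point lies, the blind forecast that the transition state would be central holds: the saddle point is central.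

That leaves your question about the height. The convention is this: unless something else is named, an energy here is an electronic energy at ωB97M-V/def2-TZVP on geometries from B3LYP-D3(BJ)/def2-SVP in the gas phase, and a barrier is counted from the minimum at the reactant end of the path. The products lie at a 41.5 kcal/mol reaction energy in electronic energy between the minima at the two ends of the path at ωB97M-V/def2-TZVP//B3LYP-D3(BJ)/def2-SVP in the gas phase. The climb to the saddle point comes out as a 92.2 kcal/mol barrier in electronic energy above the minimum at the reactant end of the path at ωB97M-V/def2-TZVP//B3LYP-D3(BJ)/def2-SVP in the gas phase. The blind forecast of 65.0 kcal/mol for the barrier in electronic energy above the minimum at the reactant end of the path at ωB97M-V/def2-TZVP//B3LYP-D3(BJ)/def2-SVP in the gas phase came out 27.2 kcal/mol too low.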